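Which bonds have to be made and broken in `COC(=O)C[N+:6](=[CH2:9])[O-:1].FC(F)(F)C[C:4]#[CH:2]>>COC(=O)C[N:6]1[CH2:9][CH:2]=[C:4](CC(F)(F)F)[O:1]1`, and what stands at the reacting atoms? The step drawn here, read from left to right, is a 1,3-dipolar cycloaddition of a nitrone to an alkyne. C9-C2 and O1-C4 are the two bonds to be made, and neither exists on the left-hand side. No bond is lost outright in the drawing: C9-N6 drops to a single bond, and C2-C4 drops to a double bond. The left-hand side holds two molecules. The nitrone `[CH2:9]=[N+:6]([O-:1])CC(=O)OC` carries a formal positive charge on N6 and a formal negative charge on O1; C9 is its methylene end, and N6 bears a methylene group that leads to a methyl ester. The alkyne `[CH:2]#[C:4]CC(F)(F)F` is terminal: C2 bears the hydrogen of the triple bond, and C4 bears a methylene group capped by the trifluoromethyl group. The right-hand side holds one molecule, `COC(=O)C[N:6]1[CH2:9][CH:2]=[C:4](CC(F)(F)F)[O:1]1`. In it O1, N6, C9, C2 and C4 make up a five-membered ring, and the two formal charges of the nitrone are gone. The new bonds fix the orientation of the partners: the methylene end C9 is joined to C2, the carbon that carries the hydrogen, and the oxygen O1 is joined to C4, the carbon that carries the substituent. Geometries, harmonic frequencies and energies are all computed at B3LYP-D3(BJ)/def2-SVP in the gas phase; in this class two molecules become one; for both reaction energies the reactant side's energy is taken off the product side's: a difference between the separate, relaxed molecules of the two sides; free energies are for ideal gases at 298.15 K, each species at 1 atm. For this step the calculation gives a reaction energy of -57.2 kcal/mol in electronic energy and of -38.9 kcal/mol in free energy: its correction is +18.3 kcal/mol. By itself the entropy term is +15.1 kcal/mol: of two molecules' translation and rotation only one molecule's is left in the product; beside the entropy term stands +3.2 kcal/mol of zero-point energy and thermal enthalpy. Over all 22,021 computed steps in which two molecules become one, whatever their class, none larger than 28 non-hydrogen atoms, the correction has a median of +18.1 kcal/mol, and four in five lie between +16.1 kcal/mol and +19.7 kcal/mol; a step of an unknown class can go by this: add 18.1 kcal/mol to its electronic reaction energy, give or take 2.0 kcal/mol. That count is mostly of cycloadditions, though, and a whole class of any kind can lie outside its margin, often at about 15 kcal/mol. Set apart as this class, 422 counted steps show a median correction of +16.9 kcal/mol, with +15.4 kcal/mol to +18.3 kcal/mol for four in five; the step told here stands at the upper end of that range. On a further step of the class the estimate of the reaction energy in free energy is its electronic reaction energy plus 16.9 kcal/mol, give or take 1.5 kcal/mol (how far that range reaches from its median); such a margin covers the correction alone and says nothing of how accurate either reaction energy is. For this step the count of molecules alone leads to -39.1 kcal/mol, the calculation to -38.9 kcal/mol: a gap of 0.2 kcal/mol, inside the count's margin of 2.0 kcal/mol. With the class known, -57.2 kcal/mol plus 16.9 kcal/mol comes to -40.3 kcal/mol, which leaves 1.4 kcal/mol to the computed -38.9 kcal/mol, inside the class's margin of 1.5 kcal/mol; the nearer estimate is the coarser one.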